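One drawing to start from: `COC(=O)[C:5](/[CH:9]=[N:1]/C(OC)OC)=[N+:4]=[N-:6]>>COC(=O)[c:5]1[cH:9][n:1](C(OC)OC)[n:6][n:4]1`.

The step drawn here, read from left to right, is a ring closure of an alpha-diazoimine to a 1,2,3-triazole.

At first sight the forecaster pictured the diazo end N6 bonding to the imine nitrogen N1. It reasoned that a chain of five atoms would close into a ring.

I check the atoms myself before going on. C5 carries the ester group, the diazo unit and C9. The diazo unit runs from C5 through N4 to N6. C9 is double-bonded to N1. N1 carries the acetal group, a carbon with two methoxy groups. One bond forms: N1-N6. Nothing breaks. The product `COC(=O)c1cn(C(OC)OC)nn1` holds a ring of five atoms. The ester group and the acetal group stay attached.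

Back to the forecaster's line of thought. The forecaster reasoned that the step would run strongly downhill because a triazole would be formed. It concluded that the transition state should come early. The new bond should still be long there, and the chain should have only begun to bend. The forecaster pictured a distance between the final bond and the open separation in the reactant. For the height, the forecaster expected an easy closure. It thought the ester group on C5 would stabilise the diazo unit in the reactant, and that this would push the barrier up a little. The acetal group should make N1 a little less nucleophilic, and that effect should stay small.

I set all that aside now and go to the calculation, one item at a time. The path runs in one stage. I check the saddle point next. It carries a single imaginary frequency of 154i cm-1.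

Next I measure the new bond. The path ends with N1-N6 measuring 1.36 Å at the product end of the path. Back up the path I find N1-N6 measuring 2.17 Å at the transition state. The forecast of 2.10 Å for N1-N6 is 0.07 Å shorter than the calculated value and counts as a hit.

Charges and bond orders come next. By bond order is meant the Wiberg bond order in the IAO basis, by charge the IAO charge, at B3LYP-D3(BJ)/def2-SVP. I start with the two nitrogens that join. For the imine nitrogen I set N1 with a charge of -0.34 e at the reactant end of the path beside N1 with a charge of -0.27 e at the transition state. For the diazo end I set N6 with a charge of -0.03 e at the reactant end of the path beside N6 with a charge of -0.01 e at the transition state.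

Now I go round the bonds and read an N1-N6 bond order of 0.35, a C9-C5 bond order of 1.18 and an N1-C9 bond order of 1.72. The diazo unit shows an N4-N6 bond order of 2.23. N1-N6 has made 26% of its change in bond order. Where on the path does the saddle point sit? The blind forecast that the transition state would be early holds: the saddle point is early.

That leaves the energies. The level is ωB97M-V/def2-TZVP//B3LYP-D3(BJ)/def2-SVP in the gas phase and the energies are given in electronic energy, unless something else is named; a barrier is counted from the minimum at the reactant end of the path. I take the whole step and write down a reaction energy in electronic energy between the minima at the two ends of the path at ωB97M-V/def2-TZVP//B3LYP-D3(BJ)/def2-SVP in the gas phase that comes to -18.6 kcal/mol.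

How much does a continuum medium move the height? Going from the gas phase to the SMD (solvation model based on density) continuum model of acetonitrile at B3LYP-D3(BJ)/def2-SVP, in electronic energy, moves the barrier, counted from the reactant at its lowest located minimum, by 0.3 kcal/mol, which counts as about the same. Going from the gas phase to the SMD (solvation model based on density) continuum model of toluene at B3LYP-D3(BJ)/def2-SVP, in electronic energy, moves the barrier, counted from the reactant at its lowest located minimum, by 0.6 kcal/mol, which counts as about the same.

Now the height at each level. The barrier in electronic energy above the minimum at the reactant end of the path in the gas phase, always with the saddle point and the minima on both sides as optimised at B3LYP-D3(BJ)/def2-SVP, comes to 7.9 kcal/mol at B3LYP-D3(BJ)/def2-SVP, 12.6 kcal/mol at M06-2X/def2-TZVP, 8.0 kcal/mol at PBE0-D3(BJ)/def2-SVP, 9.3 kcal/mol at ωB97X-D/def2-SVP and 9.8 kcal/mol at ωB97M-V/def2-TZVP. The blind forecast of 14.0 kcal/mol for the barrier in electronic energy above the minimum at the reactant end of the path at ωB97M-V/def2-TZVP//B3LYP-D3(BJ)/def2-SVP in the gas phase lies 4.2 kcal/mol over the calculated value.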